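Bonds to make and break, read off `FC(F)(F)c1ccc([N+:7](=[CH2:10])[CH-:6]/[CH:5]=[CH:2]\[CH3:8])cc1>>FC(F)(F)c1ccc([N:7]([CH3:10])/[CH:6]=[CH:5]\[CH:2]=[CH2:8])cc1`: H8-C10 has to form and H8-C8 has to break. As drawn, from left to right, this step is a [1,6] shift of hydrogen from a methyl group, cis to the dipole on the far carbon of the vinyl group, to the methylene end of a vinyl azomethine ylide, giving an N-methyl-1-aminodiene. The reactant is an open chain of six heavy atoms, C10, N7, C6, C5, C2 and C8, with the two carbons that trade H8 at its two ends. C10 is a methylene carbon with two hydrogens of its own, joined to N7 by a double bond. N7 holds the formal positive charge and carries a phenyl ring with a trifluoromethyl group para to the nitrogen. C6 holds the formal negative charge and bears one hydrogen. C5 and C2 each bear one hydrogen and are joined by a double bond, with C6 and C8 cis across it. C8 is the methyl carbon, and H8 is one of its three hydrogens. As drawn, the transfer of H8 rearranges the bonds along the chain: N7-C10 drops to a single bond, C5-C6 rises to a double bond, C2-C5 drops to a single bond, and C8-C2 rises to a double bond. The product `[CH2:8]=[CH:2]/[CH:5]=[CH:6]\[N:7]([CH3:10])c1ccc(C(F)(F)F)cc1` carries no formal charges. C10 is now a methyl group on N7 that holds the former H8, and C8 is a terminal methylene. The new double bonds C5-C6 and C8-C2 make up a diene attached to N7 through C6, with N7 and C2 cis across C5-C6. On geometries from B3LYP-D3(BJ)/def2-SVP throughout: electronic energies in the gas phase, with barriers from the reactant at its lowest located minimum. +1.8 kcal/mol: by so much this step's barrier moves from B3LYP-D3(BJ)/def2-SVP, 3.3 kcal/mol, to ωB97M-V/def2-TZVP, 5.1 kcal/mol. The moves of 127 steps computed alike in its class have the median +2.3 kcal/mol; eight of ten are found in the span from +1.2 kcal/mol to +3.3 kcal/mol: this step lies inside that span. What carries over to a next step computed alike is the barrier at B3LYP-D3(BJ)/def2-SVP plus the class's median, with an allowance of 1.1 kcal/mol, as an estimate of the barrier at ωB97M-V/def2-TZVP: no fewer than eight of ten counted steps lay within the allowance. This step's own barriers, 3.3 kcal/mol at B3LYP-D3(BJ)/def2-SVP and 5.1 kcal/mol at ωB97M-V/def2-TZVP, differ by 1.8 kcal/mol; counting the median in, the sum is 5.6 kcal/mol, the distance 0.5 kcal/mol: within the allowance. This step belongs to the 127 steps counted.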